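`C/[N:2]=[CH:6]/[C:8](OC(F)(F)F)=[N+:5]=[N-:9]`

A methyl group sits on N2, one hydrogen on C6 and a trifluoromethoxy group on C8 in the step `C/[N:2]=[CH:6]/[C:8](OC(F)(F)F)=[N+:5]=[N-:9]>>C[n:2]1[cH:6][c:8](OC(F)(F)F)[n:5][n:9]1`. The step drawn here, read from left to right, is a ring closure of an alpha-diazoimine to a 1,2,3-triazole.

What is the reactant? It is an open chain of five labelled atoms, in the order N2, C6, C8, N5, N9, with the methyl group on one end. N2-C6 is drawn as the double bond of the imine, and C6-C8 as a single bond. The diazo unit hangs on C8 through N5, and N9 is its terminal atom. N5-N9 is drawn as a double bond, with a formal positive charge on N5 and a formal negative charge on N9. The molecule as a whole is neutral.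

What do the two ends of the chain carry? N2 bears the methyl group and has its double bond to C6. N9 bears only its bond to N5. Between these ends stand C6, with its hydrogen, and C8, which holds the oxygen of the trifluoromethoxy group.

Which bonds change? One new bond forms, N2-N9, and it joins the two ends of the chain. C6-C8 gains double-bond character. N2-C6, C8-N5 and N5-N9, all drawn double in the reactant, stand in the product as ring bonds of the triazole.

What is new in the product? The ring is new: it has five members, and three of them are adjacent nitrogens, N5, N9 and N2. The formal charges are gone. N2 now bears its methyl group and ring bonds to C6 and N9, while N5 and N9 carry only ring bonds.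

Electronic energies in the gas phase, barriers from the reactant at its lowest located minimum; both levels on geometries from B3LYP-D3(BJ)/def2-SVP. This step's barrier is 5.7 kcal/mol at B3LYP-D3(BJ)/def2-SVP and 7.6 kcal/mol at ωB97M-V/def2-TZVP: it moves by +1.9 kcal/mol. That move has a median of +1.9 kcal/mol in its class (64 steps computed alike) and runs from +0.4 kcal/mol to +2.6 kcal/mol in eight of ten: this step lies inside that span. The barrier at B3LYP-D3(BJ)/def2-SVP with the class's median added came within 1.5 kcal/mol of the barrier at ωB97M-V/def2-TZVP in eight of ten or more of these steps: allow for as much on a next step of the class. On this step itself 5.7 kcal/mol with the median added gives 7.6 kcal/mol, 0.0 kcal/mol from the 7.6 kcal/mol at ωB97M-V/def2-TZVP: within that allowance.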